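The forecaster could see the structures, the bonds that change, the level and the medium; it could see no number of the calculation. The reaction as drawn: `[CH2:2]=[NH+:7][CH2-:6].CS[C:8]#[C:1]C>>CS[C:8]1=[C:1](C)[CH2:2][NH:7][CH2:6]1`. The step drawn here, read from left to right, is a 1,3-dipolar cycloaddition of an azomethine ylide to an alkyne. Partner A is `[CH2:2]=[NH+:7][CH2-:6]`, which bears C2, C6 and N7, and partner B is `C[C:1]#[C:8]SC`, which bears C1 and C8.

Reading the drawing before anything else. In partner A, N7 sits between C2 and C6, with a formal plus on N7 and a formal minus on C6, and C2-N7 is drawn double. In partner B, C1 and C8 share a triple bond, with a methyl group on C1 and a methylthio group on C8. Two bonds form, C2-C1 and C6-C8, so a five-membered ring closes. C2-N7 drops to a single bond, and C1-C8 ends up drawn double.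

The forecaster reasoned that partner A would be the nucleophile, with its filled frontier orbital high in energy and carried mainly by C2 and C6. It reasoned that the step would hang on how well partner B accepts electron density. It thought the methyl group and the methylthio group would both push electron density into the triple bond and raise the barrier. The forecaster judged that partner A would be reactive enough to hold the barrier down even so. It reasoned that the methylthio group would polarise the triple bond and make C8 the more electrophilic end. The forecaster mistakenly thought the sulfur lone pair would also ease the negative charge building on C1; that lone pair is a donor and pushes electron density onto C1. The forecaster expected C6-C8 to be the shorter of the two forming bonds at the transition state, with C2-C1 the longer. The forecaster reasoned that a low barrier and a strongly exothermic closure would place the transition state near the reactant side. It concluded that the transition state would be early.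

Now the calculation. The convention for the energies: unless something else is named, barriers are counted from the complex of the two partners and given in electronic energy, in the gas phase, at ωB97M-V/def2-TZVP//B3LYP-D3(BJ)/def2-SVP. The path runs in one stage, and the saddle point carries a single imaginary frequency of 247i cm-1.

How high is the climb? The calculation gives a 3.6 kcal/mol barrier in electronic energy above the complex of the two partners at ωB97M-V/def2-TZVP//B3LYP-D3(BJ)/def2-SVP in the gas phase. The blind forecast of 9.0 kcal/mol for the barrier in electronic energy above the complex of the two partners at ωB97M-V/def2-TZVP//B3LYP-D3(BJ)/def2-SVP in the gas phase was 5.4 kcal/mol too high. The reaction as a whole comes with a -83.5 kcal/mol reaction energy in electronic energy between the minima at the two ends of the path at ωB97M-V/def2-TZVP//B3LYP-D3(BJ)/def2-SVP in the gas phase.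

What does the saddle point cost each partner? Partner A needs 3.9 kcal/mol of electronic energy to distort partner A into its transition-state shape at B3LYP-D3(BJ)/def2-SVP in the gas phase. Partner B needs 6.5 kcal/mol of electronic energy to distort partner B into its transition-state shape at B3LYP-D3(BJ)/def2-SVP in the gas phase. Against those stands an electronic interaction energy of -12.3 kcal/mol between the two distorted partners at the transition state at B3LYP-D3(BJ)/def2-SVP in the gas phase. On the frontier orbitals, the gap from the HOMO of partner B to the LUMO of partner A at B3LYP-D3(BJ)/def2-SVP, 5.9 eV, is larger than the gap from the HOMO of partner A to the LUMO of partner B at B3LYP-D3(BJ)/def2-SVP, 4.5 eV.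

Next the geometry, one forming bond at a time. The optimised structure has C2-C1 measuring 2.48 Å at the transition state. The forecast of 2.40 Å for C2-C1 was 0.08 Å too short, which counts as a hit. The other forming bond shows C6-C8 measuring 2.58 Å. The forecast of 2.25 Å for C6-C8 was 0.33 Å too short. Side by side, C6-C8 at the transition state, 2.58 Å, is longer than C2-C1, 2.48 Å. The forecast that C6-C8 would be the shorter of the two does not hold. The ring closes with C2-C1 measuring 1.51 Å at the product end of the path and C6-C8 measuring 1.51 Å. In the imaginary mode, the split is plain: of the stretching of the two forming bonds in the imaginary mode, C2-C1 makes up 62%.

Electronic structure comes last: bond orders are Wiberg bond orders in the IAO basis and charges are IAO charges, at B3LYP-D3(BJ)/def2-SVP. Across the two partners, partner A has given up 0.15 e of charge at the transition state, and partner B has taken up 0.15 e of charge at the transition state. The forming bonds carry a bond order of 0.20 for C2-C1 at the transition state and a bond order of 0.17 for C6-C8. Of the bonds already there, the saddle point has a bond order of 1.36 for C2-N7, a bond order of 2.51 for C1-C8 and a bond order of 1.38 for N7-C6. As for progress, C2-C1 has covered 18% of the way to its product bond order, and C6-C8 has covered 15% of the way to its product bond order. C2-C1 and C6-C8 are about equally far along at the transition state. On average the two forming bonds stand at 17% of their change in bond order at the transition state. The blind forecast that the transition state would be early holds: the transition state is early.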